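`CO[B:2](OC)[CH2:3][C:8](c1ccccc1Cl)=[O:5]`

In the reactant, boron B2 carries two methoxy groups and is bonded to C3, a methylene carbon. C3 is joined to the carbonyl carbon C8, which bears the oxygen O5 and a phenyl ring with a chlorine on the ring position next to the one attached to C8. The reaction as drawn is `CO[B:2](OC)[CH2:3][C:8](c1ccccc1Cl)=[O:5]>>CO[B:2](OC)[O:5][C:8](c1ccccc1Cl)=[CH2:3]`. As drawn, from left to right, this step is a 1,3-shift of boron from carbon to oxygen in an alpha-boryl ketone. Read from the drawing, B2-O5 forms and B2-C3 breaks, while C3-C8 rises to a double bond and C8-O5 drops to a single bond. Boron keeps both methoxy groups, and C3 appears as the methylene end of the new double bond.

From the structures one would expect B2, C3, C8 and O5 to pass through a compact cyclic arrangement, with boron between the carbon it leaves and the oxygen it joins. The forecaster reasoned that the methoxy lone pairs would feed the empty boron orbital and lower its acceptor power. The forecaster reasoned that O5 could still start donating into this orbital ahead of any serious weakening of B2-C3. The forecaster expected B2-O5 to change before B2-C3. The forecaster argued that the compact arrangement should force both bond changes into a single saddle with no intermediate shelf. The forecaster expected a path in one stage and a central transition state. The forecaster inferred a barrier height from the cyclic arrangement and its partly broken boron-carbon bond.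

The path is now followed from the reactant end. For the changes along it, bond orders are Wiberg bond orders in the IAO basis. Unless something else is named, an energy here is an electronic energy at B3LYP-D3(BJ)/def2-SVP in the gas phase, and a barrier is counted from the minimum at the reactant end of the path. The atoms to watch are B2, O5 and C3: 2% into the stretch of the path in which the bonds change, the electronic energy at B3LYP-D3(BJ)/def2-SVP in the gas phase stands at 10.6 kcal/mol above the minimum at the reactant end of the path; B2-O5 is 2.20 Å long (bond order 0.12), B2-C3 is 1.62 Å long (0.88).

Where on the way does the transition state lie? The transition state lies at 30% of the stretch of the path in which the bonds change. The blind forecast that the transition state would be central holds: the two forming and breaking bonds have made 53% of their change in bond order at the transition state, on average: by that measure (under 40% early, over 60% late) it is central; where it lies on the way, in per cent of the stretch, is another measure. The climb to this saddle comes out as a 24.7 kcal/mol barrier in electronic energy above the minimum at the reactant end of the path at ωB97M-V/def2-TZVP//B3LYP-D3(BJ)/def2-SVP in the gas phase. Beside it stands a 26.2 kcal/mol barrier in electronic energy above the minimum at the reactant end of the path at B3LYP-D3(BJ)/def2-SVP in the gas phase. The blind forecast of 17.0 kcal/mol for the barrier in electronic energy above the minimum at the reactant end of the path at B3LYP-D3(BJ)/def2-SVP in the gas phase came out 9.2 kcal/mol too low.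

Do B2-O5 and B2-C3 change together or one after the other? B2-O5 reaches half of its change at 25% of the stretch of the path in which the bonds change, and B2-C3 reaches half of its change at 32% of that stretch. The blind forecast that B2-O5 would change before B2-C3 along the path has the numbers leaning in its favour: they put B2-O5 ahead, though not by enough on every measure for a firm call. Concerning the profile of the bond changes, the forecast that the path would run in one stage holds: along the path the bonds change in one stage.

Then B2-C3 and B2-O5 come up once more: 74% into the stretch of the path in which the bonds change, the electronic energy at B3LYP-D3(BJ)/def2-SVP in the gas phase stands at 2.4 kcal/mol above the minimum at the reactant end of the path; B2-O5 is 1.40 Å long (bond order 0.95), B2-C3 is 2.61 Å long (0.03). The point at 74% of that stretch is not the path's end: its energy stands 13.6 kcal/mol above the minimum at the product end of the path. The calculation gives a reaction energy in electronic energy between the minima at the two ends of the path at B3LYP-D3(BJ)/def2-SVP in the gas phase that comes to -11.2 kcal/mol.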